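The ring of atoms in which the bonds change has to be read from the structures, so start with the reaction as drawn: `COC(=O)[c:2]1o[cH:5][cH:1][cH:9]1.N#Cc1cccc([CH:6]=[O:8])c1>>COC(=O)[C@:2]12O[C@H:5]([CH:1]=[CH:9]1)[C@@H:6](c1cccc(C#N)c1)[O:8]2`. At the transition state the reacting atoms form a ring of six atoms, exo in shape: C2, C9, C1, C5, C6 and O8. On the left, C2 carries the ester group and sits next to the ring oxygen. C6 is the aldehyde carbon, on a benzene ring that also bears the cyano group. As drawn, from left to right, this step is a hetero-Diels-Alder reaction of a diene with a heterodienophile.

What must change in that ring? C5-C6 forms and C2-O8 forms. C6-O8 drops to a single bond. C1-C9 rises to a double bond, while C5-C1 and C9-C2 each drop to a single bond. On the right, C2 holds the ester group and two oxygens, the old ring oxygen and O8.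

Now a careful reader asks what has to be known before any barrier for this change means something. One saddle point can be quoted as several correct numbers. Which kind of energy is meant, counted from which zero, at which level, in which medium? Unless the sentence names something else, read every energy as electronic energy at ωB97M-V/def2-TZVP on geometries from B3LYP-D3(BJ)/def2-SVP in the gas phase and every barrier as measured from the separated molecules. Crossing this saddle point then costs a 25.6 kcal/mol barrier at ωB97M-V/def2-TZVP//B3LYP-D3(BJ)/def2-SVP in the gas phase, in electronic energy, above the separated molecules.

Is that number tied to its level? Keep the structures untouched and change the level alone: with the saddle point and the minima on both sides kept as optimised at B3LYP-D3(BJ)/def2-SVP, the barrier in electronic energy above the separated molecules in the gas phase comes to 25.3 kcal/mol at B3LYP-D3(BJ)/def2-SVP, 24.3 kcal/mol at PBE0-D3(BJ)/def2-TZVP, 27.6 kcal/mol at ωB97X-D/6-311+G(d,p) and 25.6 kcal/mol at ωB97M-V/def2-TZVP. How large is the shift for one of these, set against the level that produced the geometries? The answer for one case is plain: Going from B3LYP-D3(BJ)/def2-SVP to ωB97X-D/6-311+G(d,p)//B3LYP-D3(BJ)/def2-SVP, in electronic energy in the gas phase, raises the barrier, counted from the separated molecules, by 2.3 kcal/mol.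

Where does the step lead?

The path ends with a 21.8 kcal/mol reaction energy at B3LYP-D3(BJ)/def2-SVP in the gas phase, in electronic energy, between the minima at the two ends of the path.

The calculation also finds a 12.5 kcal/mol reaction energy at ωB97M-V/def2-TZVP//B3LYP-D3(BJ)/def2-SVP in the gas phase, in electronic energy, between the minima at the two ends of the path.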